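A: On seeing `CC(C)(C)O[C@@:10](Oc1ccccc1)([N@@H+:6](CCN1C(=O)c2ccccc2C1=O)[C@H]1CCCN(Cc2cc(F)cc(F)c2)C1)[O-:2].c1[nH:8][c:11](=[O:9])ccc1>>C1CN(Cc2cc(F)cc(c2)F)C[C@H](C1)[N:6]([C@:10](Oc1ccccc1)(OC(C)(C)C)[OH:2])CCN1C(=O)c2ccccc2C1=O.[c:11]1(cccc[n:8]1)[OH:9]`, the forecaster pictured the pyridone as a shuttle between O2 and N6.

B: Read the drawing for me. Which bonds change?

A: O2-H8 and H6-O9 form, while N6-H6 and N8-H8 break. C10 carries O2, N6 and two further oxygens, one bearing a tert-butyl group and one bearing a phenyl ring. In the substrate O2 bears the negative charge and N6 the positive one, and N6 carries H6. In the pyridone N8 carries H8, and O9 stands on C11 next to it. The change drawn is a proton relay by way of 2-pyridone which converts a zwitterionic tetrahedral adduct into the neutral form.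

B: What did the forecaster make of those charges in the gas phase?

A: The forecaster judged them to be very poorly stabilised in the gas phase. It reasoned that O2 would be an extremely strong base. It argued that the three oxygens on C10 would make N6 a strong acid.

B: And the balance of energy?

A: The forecaster reasoned that removing the charges should release far more energy than the change of the pyridone to its other tautomer should cost. It expected a strongly downhill step with an early transition state.

B: What should that mean for H6 at N6?

A: The forecaster expected H6 to stay closer to N6 in that early structure. It expected N6-H6 to be stretched only moderately. The contact H6-O9 should be shorter than a normal weak contact of that kind and should fall short of a full bond.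

B: And the height of the barrier?

A: The forecaster reasoned that the barrier would pay mainly for compressing the weak contacts and reorganising the relay ring.

B: Then to the calculation. What stands behind its numbers?

A: The energies and structures were taken from a neural network potential, OrbMol v2. The scale is gas-phase electronic energy, from the starting minimum; in that minimum the molecules form one complex.

B: How high is the saddle point, then?

A: The calculation yields a barrier of 7.8 kcal/mol. The blind guess of 3.0 kcal/mol for the barrier lay 4.8 kcal/mol too low. The barrier counts from one arrangement and conformer of the partners, and a lower one may exist.

B: And the two sides of the step against each other?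

A: The step as drawn comes with a reaction energy that comes to 2.4 kcal/mol between the two end minima, the products staying together as one complex. At this level and between these minima, the guess of a strongly downhill step did not hold.

B: Now the geometry. What does the reactant look like at the two bonds that break?

A: Its optimised structure has N6-H6 of length 1.04 Å at the reactant end of the path and N8-H8 at 1.04 Å at the path's reactant end.

B: Take the H8 side at the saddle point.

A: There the computation yields N8-H8 of length 1.42 Å in the transition structure beside O2-H8 of length 1.11 Å in the transition structure. The product shows O2-H8 at 1.00 Å at the path's end.

B: How far have those bonds changed at the saddle point?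

A: Wiberg bond orders were computed with GFN2-xTB. The computed structure shows a bond order of 0.29 for N8-H8 at the transition state and a bond order of 0.57 for O2-H8. The carbon-oxygen bonds at O2 and O9 show a bond order of 1.11 for C10-O2 and a bond order of 1.37 for O9-C11.

B: Now the N6 side.

A: The same structure has N6-H6 of length 1.12 Å at the transition state. The guess of 1.17 Å for N6-H6 proved 0.05 Å too long. That bond carries a bond order of 0.67 for N6-H6.

B: And the bond that forms at O9?

A: The product shows H6-O9 measuring 1.00 Å at the product end of the path. The saddle point carries a bond order of 0.22 for H6-O9 at the saddle, with H6-O9 at 1.45 Å at the transition state. The guess of 1.40 Å for H6-O9 proved 0.05 Å too short. The potential was trained to match ωB97M-V/def2-TZVPD. A fit to DFT on steps of this kind lowered the energy of the saddle point by three tenths of a kcal/mol. Zero-point energy is left out of the electronic energies, while a hydrogen moves in this step.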